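`C[C:5](=[O:1])[C@@H:6](C)[C:8]#N`

In which ring of atoms do the bonds change? At the saddle point of this step the reacting atoms form a ring of four, C5, O1, C8 and C6, and the reaction as drawn is `C[C:5](=[O:1])[C@@H:6](C)[C:8]#N>>C/[C:5]([O:1][C:8]#N)=[CH:6]\C`. The class of this step gathers steps that start from one molecule, drawn from two public data sets and recomputed at one level, in each of which, as here, a carbon-oxygen bond forms, a carbon-carbon bond breaks, a carbon-carbon single bond becomes a double bond and a carbon-oxygen double bond becomes a single bond. For the class it counts which bonds change and which of them share an atom, nothing else in the molecule; no member has more than 10 non-hydrogen atoms.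

What is the reactant? It is an open-chain ketone with a cyano group on the carbon next to its carbonyl group. C5 is the carbonyl carbon, and it bears O1 by a double bond, a methyl group and C6. C6 bears a hydrogen, a methyl group and C8, and it is the one stereocentre of the drawing. C8 is the carbon of the cyano group, triply bonded to its nitrogen.

Which bonds change, and between which atoms? C6-C8 breaks and C8-O1 forms, which puts the cyano group on the oxygen in place of the carbon. In the same step C6-C5 rises to a double bond and C5-O1 drops to a single bond.

What is new in the product? It is an enol cyanate. O1 now bridges C5 and C8, and C5 bears a methyl group and O1 on its double bond to C6. C6 now bears a hydrogen and a methyl group on that double bond, cis to the methyl group on C5 as drawn, and its stereocentre is gone.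

One level throughout, B3LYP-D3(BJ)/def2-SVP, geometries and harmonic frequencies included; 298.15 K, an ideal gas at 1 atm; in this class one molecule passes through the saddle point; each barrier is taken from the minimum at the reactant end of the path. To reach a free energy of activation the electronic barrier is corrected for zero-point energy, for thermal enthalpy and, through minus the temperature times its change, for entropy. This step has an electronic barrier of 81.1 kcal/mol; in free energy it stands at 78.8 kcal/mol: a correction of -2.3 kcal/mol. The class is counted over 244 steps: their median correction is -1.8 kcal/mol, and four in five of them fall between -3.2 kcal/mol and -0.4 kcal/mol; the step told here lies inside that range. A margin of 1.4 kcal/mol around the electronic barrier less 1.8 kcal/mol took in at least four in five of these steps: keep it for a further step. 81.1 kcal/mol less 1.8 kcal/mol leaves 79.3 kcal/mol; computed: 78.8 kcal/mol; the gap, 0.5 kcal/mol, lies inside the margin.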